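Start with what the drawings settle, and with nothing more. The rings `CC[c:7]1[cH:5][cH:3][cH:1]o1` and `CS[c:7]1[cH:5][cH:3][cH:1]o1` differ in one group on C7, ethyl in one member and methylthio in the other, and each ring meets `C[N:4]=[O:8]`. C7 and C1 flank the ring oxygen, and C1 carries a hydrogen. Two bonds must form, C7-N4 and C1-O8. The varied group therefore sits directly on an atom that gains a bond. What has to be known is what that one group does to the barrier.

From the structures, the forecaster reasoned that the nitroso partner would act as an electron-poor acceptor and draw on the filled orbital of the ring. It expected positive charge to build at C7 in the transition state. An ethyl group should help this only weakly, while a sulfur lone pair should help it strongly. The forecaster concluded that the methylthio member would have the lower barrier, and that the gap would be a definite figure.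

What follows is electronic energy at ωB97M-V/def2-TZVP on geometries from B3LYP-D3(BJ)/def2-SVP in the gas phase wherever nothing else is named, with each barrier counted from the separated molecules. Take the direction: the blind forecast that the methylthio member would have the lower barrier does not hold: the barrier in electronic energy above the separated molecules at ωB97M-V/def2-TZVP//B3LYP-D3(BJ)/def2-SVP in the gas phase for the methylthio member, 23.8 kcal/mol, is higher than that for the ethyl member, 22.1 kcal/mol. The blind forecast of 2.0 kcal/mol for the gap by which the methylthio member would lie below the other, both barriers taken in electronic energy above the separated molecules at ωB97M-V/def2-TZVP//B3LYP-D3(BJ)/def2-SVP in the gas phase, came out 3.7 kcal/mol too large. Stated from one member to the other, the barrier in electronic energy above the separated molecules at ωB97M-V/def2-TZVP//B3LYP-D3(BJ)/def2-SVP in the gas phase of the methylthio member lies 1.7 kcal/mol above that of the ethyl member.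

What, then, can be seen at the two saddle points? Both are exo, with the reacting atoms in a ring of six. The bond orders are of Wiberg's kind, in the IAO basis, at B3LYP-D3(BJ)/def2-SVP. Which bond deserves the opening question? C7-N4 stands on the atom with the varied group, and the optimised structures give 1.75 Å for C7-N4 and 2.12 Å for C1-O8 at the transition state of the ethyl member, and 1.76 Å for C7-N4 and 2.04 Å for C1-O8 at the transition state of the methylthio member. Is anything in that comparison a real difference? The two members are about the same in the C7-N4 distance, the mean share of their change in bond order that the two forming bonds have made and the synchronicity, all at the transition state. That leaves the bond at the other ring carbon beside the oxygen, where C1-O8 at the transition state of the ethyl member, 2.12 Å, is longer than that bond at the transition state of the methylthio member, 2.04 Å.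

How do the two new bonds stand within each member? In the calculation, at the transition state of the ethyl member, C1-O8 is less advanced than C7-N4, and at the transition state of the methylthio member, C7-N4 is further along than C1-O8. And where on the path does each saddle point lie? The transition state is central in both members.

Where does each step end? The reaction energy in electronic energy between the separate, relaxed molecules of the two sides at ωB97M-V/def2-TZVP//B3LYP-D3(BJ)/def2-SVP in the gas phase for the methylthio member, -4.9 kcal/mol, is higher than that for the ethyl member, -6.7 kcal/mol. One check remains, on the geometry's own level: the barrier in electronic energy above the separated molecules at B3LYP-D3(BJ)/def2-SVP in the gas phase for the methylthio member, 18.3 kcal/mol, is higher than that for the ethyl member, 16.6 kcal/mol.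

Does the C1-O8 distance at the transition state go along with the barrier in this pair?

In this pair the lower barrier in electronic energy above the separated molecules at ωB97M-V/def2-TZVP//B3LYP-D3(BJ)/def2-SVP in the gas phase goes with the longer C1-O8 distance at the transition state.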